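Study note to self. The forecaster's first thought came on seeing these structures: `CC(C)(C)c1ccc[c:8]([C:9](=O)[N:7]=[N+:6]=[N-:2])c1>>CC(C)(C)c1ccc[c:8]([N:7]=[C:9]=O)c1.[N:6]#[N:2]`.

The step drawn here, read from left to right, is a Curtius rearrangement.

Read the left side slowly. C8 is a ring carbon carrying the carbonyl carbon C9, C9 carries N7, and N7 opens the chain that runs on to N6 and N2. As drawn, N6 bears the formal plus charge and N2 the formal minus charge. A tert-butyl group sits meta to C8 and stays put on both sides of the arrow. The carbonyl oxygen stays on C9 as well. On the right, C8 is joined to N7, N7 is joined to C9, and N6 with N2 has gone off as dinitrogen. So C8-N7 forms, while C8-C9 and N7-N6 break. C9-N7 is drawn single on the left and double on the right. N6-N2 is drawn double on the left and triple on the right.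

The forecaster reasoned that the shift of C8 from C9 to N7 should run together with the loss of dinitrogen. It pictured C8 bridging C9 and N7 in a three-centre arrangement at the transition state. The forecaster expected C8 to stay closer to C9 than to N7 in that bridge. It expected C8-C9 to be stretched past a normal single bond yet unbroken, and it expected C8-N7 to be still long. The forecaster argued that the loss of dinitrogen should pull the transition state toward the reactant side. It also thought that the migration would force some reorganisation before the nitrogen was fully gone. The forecaster concluded that the transition state would be central. It also guessed a value for the barrier in free energy.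

Now the calculation, one item at a time, beginning with the distances. The reactant geometry has C8-C9 measuring 1.48 Å at the reactant end of the path and N7-N6 measuring 1.24 Å. The product side has C8-N7 measuring 1.39 Å at the product end of the path.

Next, the saddle point. The contact between the migrating carbon and the nitrogen appears as C8-N7 measuring 2.12 Å at the transition state. The forecast of 1.95 Å for C8-N7 was 0.17 Å too short. The bond from the ring to the carbonyl carbon stands at C8-C9 measuring 1.55 Å. For that distance, the forecast of 1.85 Å for C8-C9 was 0.30 Å too long. The azide end of the molecule has N7-N6 measuring 1.77 Å.

How much bonding does each of these keep at that point? By bond order is meant the Wiberg bond order in the IAO basis, by charge the IAO charge, at B3LYP-D3(BJ)/def2-SVP. The optimised structure has C8-N7 with a bond order of 0.18 at the transition state, C8-C9 with a bond order of 0.81 and N7-N6 with a bond order of 0.52. The bond order of C8-C9 at the transition state, 0.81, is larger than that of N7-N6, 0.52. Along the chain there are also C9-N7 with a bond order of 1.41 at the transition state and N6-N2 with a bond order of 2.85.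

How far has each bond come? C8-N7 has covered 16% of the way to its product bond order, C8-C9 has covered 21% of the way to its product bond order and N7-N6 has covered 65% of the way to its product bond order. On average the three forming and breaking bonds stand at 34% of their change in bond order, with a synchronicity of 0.55 at the transition state. The blind forecast that the transition state would be central does not hold: the transition state is early.

Bond by bond, at the transition state, C8-N7 is less advanced than N7-N6, and at the transition state, C8-C9 is less advanced than N7-N6. Along the path N7-N6 changes before C8-N7. Along the path C8-C9 lags behind N7-N6. The path runs in one stage.

Where does the charge sit? The migrating ring carbon shows a charge of -0.05 e on C8 at the reactant end of the path and then a charge of -0.01 e on C8 at the transition state. The carbonyl carbon has a charge of 0.42 e on C9 at the reactant end of the path and then a charge of 0.41 e on C9 at the transition state. The nitrogen that receives the ring carries a charge of -0.32 e on N7 at the reactant end of the path and then a charge of -0.26 e on N7 at the transition state. Its neighbour in the chain has a charge of 0.36 e on N6 at the reactant end of the path and then a charge of 0.15 e on N6 at the transition state.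

Energies last. Barriers are counted from the minimum at the reactant end of the path; unless something else is named they are given in free energy (harmonic, 1 M), in the gas phase, at ωB97M-V/def2-TZVP//B3LYP-D3(BJ)/def2-SVP. The balance of the whole step comes to a reaction energy of -62.2 kcal/mol in free energy (harmonic, 1 M) between the minima at the two ends of the path at ωB97M-V/def2-TZVP//B3LYP-D3(BJ)/def2-SVP in the gas phase. For the climb, with the saddle point and the minima on both sides kept as optimised at B3LYP-D3(BJ)/def2-SVP, the barrier in free energy (harmonic, 1 M) above the minimum at the reactant end of the path in the gas phase comes to 36.3 kcal/mol at B3LYP-D3(BJ)/def2-SVP, 30.7 kcal/mol at B3LYP/6-31G(d), 31.3 kcal/mol at M06-2X/def2-TZVP, 31.8 kcal/mol at ωB97X-D/def2-TZVP and 27.1 kcal/mol at ωB97M-V/def2-TZVP. The blind forecast of 27.0 kcal/mol for the barrier in free energy (harmonic, 1 M) above the minimum at the reactant end of the path at ωB97M-V/def2-TZVP//B3LYP-D3(BJ)/def2-SVP in the gas phase was 0.1 kcal/mol too low, which counts as a hit.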